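`CC(=O)[C:8](=[O:5])[CH2:2][C:7](C)=O`

A ring of four atoms, C7, O5, C8 and C2, is where the bonds change at the saddle point of `CC(=O)[C:8](=[O:5])[CH2:2][C:7](C)=O>>CC(=O)[C:8]([O:5][C:7](C)=O)=[CH2:2]`.

What do the two sides of the drawing say? On the left, C2 is a methylene carbon between two carbonyl carbons, C8 and C7. C8 carries O5 and an acetyl group, and C7 carries a methyl group and an oxygen of its own. On the right, C7 is bonded to O5, and C2 is a methylene end doubly bonded to C8. So C7-O5 forms, C7-C2 breaks, C8-C2 rises to a double bond and C8-O5 drops to a single bond. The acetyl group of C7 has passed from carbon to oxygen within one molecule, and the acetyl group on C8 keeps its bonds as drawn.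

Where do the energies of this step come from? The saddle point and the minima on both sides were optimised at B3LYP-D3(BJ)/def2-SVP in gas phase, and each other level is a single point on those geometries. How high is the barrier at each level? How large is the reaction energy? How far does each level stand from the geometry's own? The level is B3LYP-D3(BJ)/def2-SVP in the gas phase and the energies are given in electronic energy, unless something else is named; a barrier is counted from the minimum at the reactant end of the path.

The climb to the saddle point comes out as a 48.1 kcal/mol barrier in electronic energy above the minimum at the reactant end of the path at B3LYP-D3(BJ)/def2-SVP in the gas phase. What do the other levels give for this climb? With the dispersion term set aside, the calculation has a 48.8 kcal/mol barrier in electronic energy above the minimum at the reactant end of the path at B3LYP/def2-SVP//B3LYP-D3(BJ)/def2-SVP in the gas phase. Next in line stands a 51.6 kcal/mol barrier in electronic energy above the minimum at the reactant end of the path at M06-2X/def2-TZVP//B3LYP-D3(BJ)/def2-SVP in the gas phase. The last level in the series gives a 50.7 kcal/mol barrier in electronic energy above the minimum at the reactant end of the path at ωB97M-V/def2-TZVP//B3LYP-D3(BJ)/def2-SVP in the gas phase.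

What separates the two ends, the acetyl group on carbon and the acetyl group on oxygen? The geometry's own level returns a reaction energy in electronic energy between the minima at the two ends of the path at B3LYP-D3(BJ)/def2-SVP in the gas phase that comes to 4.3 kcal/mol. Set beside it stands a reaction energy in electronic energy between the minima at the two ends of the path at B3LYP/def2-SVP//B3LYP-D3(BJ)/def2-SVP in the gas phase that comes to 5.2 kcal/mol. Then comes a reaction energy in electronic energy between the minima at the two ends of the path at M06-2X/def2-TZVP//B3LYP-D3(BJ)/def2-SVP in the gas phase that comes to 2.9 kcal/mol. The series closes with a reaction energy in electronic energy between the minima at the two ends of the path at ωB97M-V/def2-TZVP//B3LYP-D3(BJ)/def2-SVP in the gas phase that comes to 4.9 kcal/mol.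

What remains is the distance of each level from the geometry's own, in the same order. What does the dispersion term do to the barrier? At B3LYP-D3(BJ)/def2-SVP, in electronic energy, the D3(BJ) dispersion term moves the barrier, counted from the minimum at the reactant end of the path, by 0.7 kcal/mol, which counts as about the same. And the next level in the series? In electronic energy in the gas phase, the change from B3LYP-D3(BJ)/def2-SVP to M06-2X/def2-TZVP//B3LYP-D3(BJ)/def2-SVP raises the barrier, counted from the minimum at the reactant end of the path, by 3.5 kcal/mol. One level is left to place. In electronic energy in the gas phase, the change from B3LYP-D3(BJ)/def2-SVP to ωB97M-V/def2-TZVP//B3LYP-D3(BJ)/def2-SVP raises the barrier, counted from the minimum at the reactant end of the path, by 2.6 kcal/mol.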